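A formyl group sits on an alkene carbon that also bears a nitrogen, and the partner is a hydrogen molecule: `C=C(N(C)N)[CH:9]=[O:8].[H][H]>>C=C(N(C)N)[CH2:9][OH:8]`. The bonds that change in this step: a carbon-hydrogen bond forms, a hydrogen-oxygen bond forms, a hydrogen-hydrogen bond breaks and a carbon-oxygen double bond becomes a single bond; the members of its class, steps that start from two molecules, drawn from a public data set and recomputed here, share this pattern. Of a structure only the changing bonds, and which of them have an atom in common, decide on membership; 9 non-hydrogen atoms is the largest member's size. C9 is the carbon of the aldehyde group: it bears one hydrogen, the double bond to O8 and a single bond to the neighbouring alkene carbon. O8 has no other neighbour. That alkene carbon carries a terminal methylene through its double bond and has a nitrogen as its remaining substituent. This nitrogen bears a methyl group and a further nitrogen with two hydrogens, which makes the substituent a hydrazine unit. The other molecule is plain dihydrogen, Ha bonded to Hb and to nothing else. Both of its atoms end up on the aldehyde group: Hb goes to C9, forming C9-Hb, and Ha goes to O8, forming O8-Ha, while Ha-Hb breaks and C9-O8 drops to a single bond. At the saddle point C9, O8, Ha and Hb make up a ring of four atoms. The product is a primary alcohol: C9 now bears two hydrogens, and O8 is a hydroxyl oxygen carrying Ha. Counted from the separated molecules: electronic energies, gas phase, geometries from B3LYP-D3(BJ)/def2-SVP throughout. This step's barrier is 72.4 kcal/mol at B3LYP-D3(BJ)/def2-SVP and 71.0 kcal/mol at ωB97M-V/def2-TZVP: it moves by -1.4 kcal/mol. That move has a median of +2.1 kcal/mol in its class (44 steps computed alike) and runs from +0.9 kcal/mol to +3.1 kcal/mol in eight of ten: this step lies under the lower end of that span. For a next step computed alike expect the barrier at ωB97M-V/def2-TZVP within 1.2 kcal/mol of its barrier at B3LYP-D3(BJ)/def2-SVP plus the class's median: it held in eight of ten or more of these steps. With nothing added this step's barrier at B3LYP-D3(BJ)/def2-SVP lies 1.4 kcal/mol from the one at ωB97M-V/def2-TZVP; the class's median brings it to 74.5 kcal/mol, which is 3.5 kcal/mol off: outside the allowance; here the barrier at B3LYP-D3(BJ)/def2-SVP taken as it is lies nearer than the sum. The 44 steps counted include this step.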